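The drawn reaction is `COc1cc([C@H](O)[C@@H](C[OH:3])Oc2ccc(C(=O)O)cc2OC)ccc1O.CC(C)[C:1](=O)[n+:8]1ccc(N2CCCC2)cc1.CC(C)C(=O)[O-:4]>>COc1cc([C@H](O)[C@@H](C[O:3][C:1](=O)C(C)C)Oc2ccc(C(=O)O)cc2OC)ccc1O.CC(C)C(=O)[OH:4].c1c[n:8]ccc1N1CCCC1`. The drawing shows an acyl transfer from an acyl pyridinium ion to an alcohol, with a carboxylate taking the proton. The substrate carries a primary hydroxyl group, O3-H3, beside a secondary hydroxyl group, a phenol and a carboxylic acid. In the isobutyryl pyrrolidinopyridinium, the carbonyl carbon C1 bears an isopropyl group and is bonded to the ring nitrogen N8, which carries the drawn positive charge. A pyrrolidine ring stands opposite N8 on the six-membered ring. The isobutyrate carries the drawn negative charge on O4. Between the two sides of the equation, O3-C1 forms and H3-O4 forms, while C1-N8 breaks and O3-H3 breaks.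

The forecaster was shown the structures, the changing bonds, the method and the questions, and no number. The forecaster reasoned that the two ions would lie together as a tightly bound ion pair in the gas phase. That attraction should lower the energy of the reactants, so the barrier should be more than vanishingly small. The forecaster judged the acyl pyridinium to be a very strong electrophile. The forecaster argued that the pyrrolidino group would stabilise the cation. It reasoned that the cation would then be a less reactive acceptor and a poorer leaving group. The forecaster concluded that these effects should raise the barrier.

For the geometry, the forecaster thought that a neutral alcohol would be a poor nucleophile towards this carbon until it had lost much of its proton. The carboxylate was expected to be a much weaker base than a free alkoxide. The proton motion and the new bond should therefore be coupled. At the transition state, H3 should lie past the midpoint and closer to O4. The O3-C1 bond should be well formed but long at a partly tetrahedral carbon.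

Both geometries and energies come from OrbMol v2 (a neural network potential). The potential aims to copy ωB97M-V/def2-TZVPD. A small network taught on like steps at the potential's target DFT level adjusted the electronic energies and left the geometries unchanged. Gas-phase electronic energy is meant, counted from the minimum on the reactant side; at the reactant end the molecules form one complex. The computation gives an 11.9 kcal/mol barrier. The blind forecast of 11.0 kcal/mol for the barrier proved 0.9 kcal/mol too low. The step has a reaction energy that comes to -7.1 kcal/mol from one end of the path to the other, with the products still together as one complex. The start is one located arrangement of the partners, in one conformer, which need not be the lowest.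

Now the geometry. GFN2-xTB gave the Wiberg bond orders. The new carbon-oxygen bond shows O3-C1 at 1.94 Å in the transition state and an O3-C1 distance of 1.36 Å at the path's end. The blind forecast of 1.65 Å for O3-C1 at the transition state lay 0.29 Å too short. The same contact carries a bond order of 0.34 for O3-C1. The carbon-nitrogen bond at C1 has C1-N8 at 1.46 Å in the path's first minimum and a C1-N8 distance of 1.53 Å in the transition state. The optimised saddle point gives that bond a bond order of 0.82 for C1-N8. In the reactants, H3 is bonded to O3, with O3-H3 measuring 1.00 Å at the path's start. The transition state has an O3-H3 separation of 1.22 Å. The two bonds to H3 carry a bond order of 0.39 for O3-H3 and a bond order of 0.45 for H3-O4. The bond to the carboxylate oxygen shows H3-O4 at 1.19 Å at the saddle point and an H3-O4 distance of 0.98 Å at the product end. The blind guess of 1.14 Å for H3-O4 at the saddle point lay 0.05 Å too short. Zero-point energy is missing from the electronic energies, while a hydrogen moves in this step. The path ends with the pyridine off the carbon, and a shallow adduct in between cannot be ruled out at the reference level.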